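A: The drawn reaction is `N1(C[C:3]#[CH:8])c2c(cc(-c3n(c(C#N)cc3)C)cc2C(C1=O)(C)C)F.[N-:9]=[N+:5]=[N:4]C1CCCCC1>>CC1(c2cc(-c3ccc(C#N)n3C)cc(F)c2N(C[c:3]2[cH:8][n:4]([n:5][n:9]2)C2CCCCC2)C1=O)C`. The alkyne carbon C3 carries a methylene group, and that methylene is joined to the nitrogen of a ring amide. The other alkyne carbon, C8, carries a hydrogen. In the azide, N4 carries the cyclohexyl ring, N5 is the central nitrogen and N9 is the terminal one.

B: Which bonds have to form?

A: C8-N4 forms and C3-N9 forms. The product carries a new five-membered ring of two carbons and three nitrogens. This is a cycloaddition of an azide to a terminal alkyne that gives the 1,4-triazole.

B: What would one expect for the barrier from the structures?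

A: The forecaster was given the drawings, the changing bonds, the method and what was asked, and no number. The forecaster reasoned that the large framework would have little electronic influence on the reacting atoms. The forecaster judged that the methylene group would insulate the alkyne from the amide. It expected the barrier to come mainly from bending the azide and the alkyne away from linearity. It thought that early bond formation would repay this cost only in part.

B: And what would one expect for the two new bonds at the saddle point?

A: The forecaster expected the bond to N9 to be the shorter one. It reasoned that N9 would be unhindered and would carry the more electrophilic end of the interaction. It expected the secondary alkyl group on N4 to hold that nitrogen farther from C8.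

B: What does the transition state look like in the calculation?

A: The optimised structure has 2.10 Å for C8-N4 and 2.20 Å for C3-N9 in the transition state. Taking C8-N4, the guess of 2.22 Å for C8-N4 came out 0.12 Å too long. The guess of 2.05 Å for C3-N9 was 0.15 Å too short. GFN2-xTB yielded the Wiberg bond orders and the charges.

B: Then how far have the bonds changed at the transition state?

A: The bonds that form have a bond order of 0.28 for C8-N4 in the transition state and a bond order of 0.26 for C3-N9. In the alkyne unit the calculation shows a bond order of 2.57 for C8-C3. The azide chain has a bond order of 1.46 for N4-N5 and a bond order of 2.09 for N5-N9.

B: And the same two bonds in the product?

A: The product has C8-N4 measuring 1.35 Å at the product end and C3-N9 at 1.36 Å at the product end.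

B: What is the barrier?

A: OrbMol v2 (a neural network potential) yielded both energies and geometries. The potential approximates ωB97M-V/def2-TZVPD. Geometries and energies both carry a correction from a small network trained on similar steps at the potential's target DFT level. Gas-phase electronic energy is meant, measured from the separated molecules. The calculation gives a 16.1 kcal/mol barrier. The blind guess of 16.0 kcal/mol for the barrier lay 0.1 kcal/mol too low. The barrier rests on a single initial conformer.

B: What about the energy of the whole step?

A: For the two sides of the drawn reaction, the computed value is a -77.8 kcal/mol reaction energy between the isolated, relaxed molecules of both sides.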